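A poorly matched pairing, the forecaster thought on seeing the two structures. I set them down before going on: `Br[C:8]([CH:5]=[CH2:7])=[CH2:9].C/[N:4]=[CH:2]/c1cccc(Cl)c1>>C[N:4]1[CH2:7][CH:5]=[C:8](Br)[CH2:9][C@H:2]1c1cccc(Cl)c1`. The step drawn here, read from left to right, is a hetero-Diels-Alder reaction of a diene with a heterodienophile. Partner A is `[CH2:7]=[CH:5][C:8](=[CH2:9])Br`, which bears C5, C7, C8 and C9, and partner B is `C/[N:4]=[CH:2]/c1cccc(Cl)c1`, which bears C2 and N4.

I read the drawing now. Two bonds form, C9-C2 and C7-N4. C9 is a methylene end of partner A, joined to C8, which bears the bromine. C7 is the other methylene end, joined to C5. C2 is the imine carbon and bears the chlorinated aryl ring. N4 bears the methyl group. C2-N4 drops to a single bond. C9-C8 drops to a single bond. C5-C7 drops to a single bond. C8-C5 rises to a double bond. The product ring has six atoms: N4, C7, C5, C8, C9 and C2. The bromine stays on C8. That settles the connectivity, and I move on.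

The forecaster reasoned that a neutral imine was a weak dienophile. It reasoned that the bromine on C8 would activate the diene only mildly. The forecaster concluded that the gas-phase barrier should stand above that of a typical activated cycloaddition.

I take the two new bonds next. The forecaster argued that C2 was the more electrophilic end. It reasoned that the nitrogen lone pair and the methyl group on N4 would add repulsion to the forming C7-N4 bond. It expected C9-C2 to be the more advanced bond, with C7-N4 lagging. The forecaster concluded that the transition state should be central, since it expected a reaction only modestly exothermic with a barrier of that height.

Now I go to the calculation. Unless something else is named, barriers are counted from the separated molecules and given in electronic energy, in the gas phase, at ωB97M-V/def2-TZVP//B3LYP-D3(BJ)/def2-SVP. This step's numbers are for its endo transition state.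

I split the climb by partner before anything else. The 24.6 kcal/mol of electronic energy to distort partner A, the 6.1 kcal/mol of electronic energy to distort partner B and the electronic interaction energy of -15.5 kcal/mol between them add up to the barrier of 15.2 kcal/mol in electronic energy above the separated molecules at B3LYP-D3(BJ)/def2-SVP in the gas phase.

Now I stack up the levels. Level after level on the same structures (the saddle point and the minima on both sides, from B3LYP-D3(BJ)/def2-SVP), the barrier in electronic energy above the separated molecules in the gas phase reads 15.2 kcal/mol at B3LYP-D3(BJ)/def2-SVP, 19.7 kcal/mol at M06-2X/6-31G(d), 21.9 kcal/mol at M06-2X/def2-TZVP, 16.6 kcal/mol at PBE0-D3(BJ)/def2-TZVP and 22.6 kcal/mol at ωB97M-V/def2-TZVP. The blind forecast of 31.0 kcal/mol for the barrier in electronic energy above the separated molecules at ωB97M-V/def2-TZVP//B3LYP-D3(BJ)/def2-SVP in the gas phase was 8.4 kcal/mol too high.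

I note the energy of the whole step as well. The step carries a -33.7 kcal/mol reaction energy at ωB97M-V/def2-TZVP//B3LYP-D3(BJ)/def2-SVP in the gas phase, in electronic energy, between the separate, relaxed molecules of the two sides.

Next I look at the geometry of the saddle point, one bond at a time. The optimised structure has C9-C2 at 2.64 Å at the transition state. The forecast of 2.20 Å for C9-C2 was 0.44 Å too short.

I turn to the bond at nitrogen. The same structure has C7-N4 at 1.82 Å. The forecast of 2.50 Å for C7-N4 was 0.68 Å too long.

For scale I need the finished bonds. The product has C9-C2 at 1.55 Å at the product end of the path and C7-N4 at 1.45 Å.

How far has the electron density moved? By bond order is meant the Wiberg bond order in the IAO basis, by charge the IAO charge, at B3LYP-D3(BJ)/def2-SVP. Charge crosses between the molecules: partner A has taken up 0.08 e of charge at the transition state, and partner B has given up 0.08 e of charge at the transition state. The saddle point holds C9-C2 with a bond order of 0.19 at the transition state and C7-N4 with a bond order of 0.58. C9-C2 has covered 19% of the way to its product bond order, and C7-N4 has covered 58% of the way to its product bond order. On average the two forming bonds stand at 38% of their change in bond order, with a synchronicity of 0.50 at the transition state.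

The position of the saddle point along the path comes next. The blind forecast that the transition state would be central does not hold: the saddle point is early.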